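Read as drawn, the reaction `C/[N+:2]([CH2-:5])=[CH:1]/[C:4](C)=O.NC(=O)[CH:3]=[CH2:9]>>C[N:2]1[CH2:5][CH2:9][C@@H:3](C(N)=O)[C@H:1]1[C:4](C)=O` carries an acetyl group on C1 and a primary carboxamide group on C3, while a methyl group sits on N2, the atom next to C1. The step drawn here, read from left to right, is a 1,3-dipolar cycloaddition of an azomethine ylide to an alkene.

Which atoms does each molecule bring? The ylide `C/[N+:2]([CH2-:5])=[CH:1]/[C:4](C)=O` brings a chain of three atoms: C1, N2 and C5. C5 is a methylene end with a formal negative charge. N2 bears the formal positive charge and the methyl group, and it is joined to C1 by a double bond as drawn. C1 bears one hydrogen and the acetyl group, whose carbonyl carbon is C4. The alkene `NC(=O)[CH:3]=[CH2:9]` brings two atoms: C3 and C9. C9 is a methylene end with two hydrogens. C3 bears one hydrogen and the carboxamide group.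

Which bonds change between the drawn structures? Two bonds form. C1-C3 joins the acetyl-bearing carbon of the ylide to the carboxamide-bearing carbon of the alkene. C5-C9 joins the two methylene ends. C3-C9 and C1-N2 each drop to a single bond. No bond breaks as drawn.

What does the product look like? The product `C[N:2]1[CH2:5][CH2:9][C@@H:3](C(N)=O)[C@H:1]1[C:4](C)=O` is a pyrrolidine, a saturated five-membered ring with one nitrogen. Going round it from the nitrogen, the ring atoms are N2, C5, C9, C3 and C1. N2 still bears its methyl group, C1 its acetyl group and C3 its carboxamide group. C1 and C3 are neighbours in the ring, and each is a stereocentre in the drawing. The formal charges of the ylide are gone, and the product is drawn neutral at every atom.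

What stands beside each new bond? C1-C3 has a carbonyl group attached at each of its ends: the acetyl group at C1 and the carboxamide group at C3. C1 is also bonded to N2. C5-C9 links two carbons that bear hydrogens and no substituent. C5 is also bonded to N2, and C9 to C3.

What shape does the path pass through? A path was followed from the saddle point down to both ends, and the transition state of this step has the exo shape.

How far a bond has come means the share that it has made of its change in Wiberg bond order between the path's two ends; energies are electronic, at B3LYP-D3(BJ)/def2-SVP, in the gas phase, counted from the complex of the two partners. The step has a barrier of 4.7 kcal/mol and a reaction energy of -34.9 kcal/mol. The saddle point has C1-C3 at 2.68 Å (bond order 0.17) and C5-C9 at 2.20 Å (bond order 0.37). There the two forming bonds have come 26% of their way on the mean; in its class, 258 steps computed alike, the median is 27% and eight of ten lie between 20% and 30%: this step lies inside that span. Cut in two at their median reaction energy, -43.0 kcal/mol, these steps stand so: the more downhill half has its saddle points at a median of 26%, the other half at 27%: within a point of each other: in this class the two halves do not part; this step is of the less downhill half. Three classes computed alike, in the order of their median reaction energies, each with that median and with the median of how far the bonds have come at its saddle points: this step's class, 258 steps: -43.0 kcal/mol, 27%; a ring closure of an alpha-diazoimine to a 1,2,3-triazole, 54 steps: -22.4 kcal/mol, 20%; a Chugaev elimination, 42 steps: +2.6 kcal/mol, 45%. On a next step of this step's class allow for 7 points to either side of the class's median: eight of ten or more of its steps lie within that.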